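`COCC1CC[C:8](=[O+:9][O-:5])CC1`

Notes to self: what "the barrier" means, worked through on one small ring closure.

Structures come first. The molecule has a six-membered ring of carbons, and one ring carbon carries a methoxymethyl group. C8 is the ring carbon three ring bonds away from that group. It has two ring methylene neighbours and bears no hydrogen. C8 is double-bonded to O9, which carries a formal plus charge, and O9 is bonded to O5, which carries a formal minus charge. The reaction as drawn: `COCC1CC[C:8](=[O+:9][O-:5])CC1>>COCC1CC[C:8]2(CC1)[O:9][O:5]2`.

As drawn, from left to right, this step is a closure of a carbonyl oxide to a dioxirane.

Reading the two sides against each other: C8-O5 forms, and C8-O9 drops to a single bond. The drawn product has a three-membered ring of one carbon and two oxygens, and neither oxygen carries a formal charge there. The six-membered ring and its side chain are drawn unchanged on both sides.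

One saddle point separates these two structures, and I want to pin down what number to attach to it. How high is it? Counted from where? Does the number move when the same geometries go to another level, or when the medium changes?

Convention for these notes: unless something else is named, barriers are counted from the reactant at its lowest located minimum and given in electronic energy, in the gas phase, at ωB97M-V/def2-TZVP//B3LYP-D3(BJ)/def2-SVP. For this closure the calculation lands on a barrier that comes to 21.6 kcal/mol above the reactant at its lowest located minimum, in electronic energy at ωB97M-V/def2-TZVP//B3LYP-D3(BJ)/def2-SVP in the gas phase.

Now the zero. The path also has a minimum at its reactant end, and that point is a starting point of its own. The same saddle point then carries a barrier that comes to 21.2 kcal/mol above the minimum at the reactant end of the path, in electronic energy at ωB97M-V/def2-TZVP//B3LYP-D3(BJ)/def2-SVP in the gas phase. Two numbers, one saddle point: whenever I quote this barrier, its zero goes with it.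

Next, the level. The geometries stay fixed, and only the energy evaluation changes.

The barrier in electronic energy above the reactant at its lowest located minimum in the gas phase, always with the saddle point and the minima on both sides as optimised at B3LYP-D3(BJ)/def2-SVP, comes to 24.1 kcal/mol at B3LYP-D3(BJ)/def2-SVP, 24.4 kcal/mol at B3LYP/6-31G(d), 24.7 kcal/mol at PBE0-D3(BJ)/def2-TZVP, 24.2 kcal/mol at ωB97X-D/def2-TZVP and 21.6 kcal/mol at ωB97M-V/def2-TZVP.

Three shifts against the geometry's own level go in the notes.

Set against B3LYP-D3(BJ)/def2-SVP, B3LYP/6-31G(d)//B3LYP-D3(BJ)/def2-SVP moves the barrier, counted from the reactant at its lowest located minimum, by 0.3 kcal/mol: the two values count as about the same; both barriers are in electronic energy in the gas phase. Next in the row, set against B3LYP-D3(BJ)/def2-SVP, PBE0-D3(BJ)/def2-TZVP//B3LYP-D3(BJ)/def2-SVP moves the barrier, counted from the reactant at its lowest located minimum, by 0.6 kcal/mol: the two values count as about the same; both barriers are in electronic energy in the gas phase. And for the third, set against B3LYP-D3(BJ)/def2-SVP, ωB97X-D/def2-TZVP//B3LYP-D3(BJ)/def2-SVP moves the barrier, counted from the reactant at its lowest located minimum, by 0.1 kcal/mol: the two values count as about the same; both barriers are in electronic energy in the gas phase.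

Last variation: the medium. Two continuum models for each of two solvents make four cases.

At B3LYP-D3(BJ)/def2-SVP, in electronic energy, a conductor-like polarizable continuum model of acetonitrile in place of the gas phase moves the barrier, counted from the reactant at its lowest located minimum, by 0.3 kcal/mol: the two values count as about the same. With the other model for that solvent, at B3LYP-D3(BJ)/def2-SVP, in electronic energy, the SMD (solvation model based on density) continuum model of acetonitrile in place of the gas phase moves the barrier, counted from the reactant at its lowest located minimum, by 0.2 kcal/mol: the two values count as about the same. Moving to the second solvent, at B3LYP-D3(BJ)/def2-SVP, in electronic energy, a conductor-like polarizable continuum model of toluene in place of the gas phase moves the barrier, counted from the reactant at its lowest located minimum, by 0.2 kcal/mol: the two values count as about the same. And with its other model, at B3LYP-D3(BJ)/def2-SVP, in electronic energy, the SMD (solvation model based on density) continuum model of toluene in place of the gas phase moves the barrier, counted from the reactant at its lowest located minimum, by 0.0 kcal/mol: the two values count as about the same.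

Where does the step lead? The step has a -17.7 kcal/mol reaction energy between the minima at the two ends of the path, in electronic energy at B3LYP-D3(BJ)/def2-SVP in the gas phase. The closure shows a -21.6 kcal/mol reaction energy between the minima at the two ends of the path, in electronic energy at ωB97M-V/def2-TZVP//B3LYP-D3(BJ)/def2-SVP in the gas phase.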